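`Fc1cccc([C@@H:10]2[CH2:5][C@@H:9]3[CH:2]=[CH:1][C@H:4]2[CH:8]=[CH:7]3)c1`

Two frames carry one group each on the same carbon, C10: `Fc1cccc([C@@H:10]2[CH2:5][C@@H:9]3[CH:2]=[CH:1][C@H:4]2[CH:8]=[CH:7]3)c1` has a 3-fluorophenyl group there, and `N#CC[C@@H:10]1[CH2:5][C@H:9]2[CH:2]=[CH:1][C@@H:4]1[CH:8]=[CH:7]2` has a cyanomethyl group. In both, C10 is bonded to C4 and to the methylene carbon C5, and C5 is bonded to the bridgehead C9. The varied group stands directly on an atom that loses a bond. In the 3-fluorophenyl member a ring carbon of the aryl group is bonded to C10; in the cyanomethyl member a saturated methylene carbon stands between C10 and the cyano group.

What happens to these frames? The step as drawn for the first of them is `Fc1cccc([C@@H:10]2[CH2:5][C@@H:9]3[CH:2]=[CH:1][C@H:4]2[CH:8]=[CH:7]3)c1>>Fc1cccc([CH:10]=[CH2:5])c1.[cH:9]1[cH:2][cH:1][cH:4][cH:8][cH:7]1`. C9-C5 and C4-C10 break in the same step, C10-C5 rises to a double bond, and the ring of C9, C2, C1, C4, C8 and C7 leaves as benzene.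

What should the change on C10 do? The forecaster argued that whatever stabilized the developing alkene at C10 would lower the barrier. The forecaster reasoned that the aryl group would conjugate with the forming C10-C5 double bond at the transition state. To the forecaster, the saturated carbon of the cyanomethyl group would block any such conjugation. The forecaster expected the 3-fluorophenyl member to have the lower barrier, with the gap set mostly by aryl conjugation.

Energies are given in electronic energy at ωB97M-V/def2-TZVP//B3LYP-D3(BJ)/def2-SVP in the gas phase and a barrier is counted from the reactant at its lowest located minimum, unless something else is named. The blind forecast that the 3-fluorophenyl member would have the lower barrier holds: the barrier in electronic energy above the reactant at its lowest located minimum at ωB97M-V/def2-TZVP//B3LYP-D3(BJ)/def2-SVP in the gas phase for the 3-fluorophenyl member, 31.8 kcal/mol, is lower than that for the cyanomethyl member, 35.6 kcal/mol. As to the size of the difference, the blind forecast of 3.0 kcal/mol for the gap by which the 3-fluorophenyl member would lie below the other, both barriers taken in electronic energy above the reactant at its lowest located minimum at ωB97M-V/def2-TZVP//B3LYP-D3(BJ)/def2-SVP in the gas phase, came out 0.8 kcal/mol too small, which counts as a hit. Set side by side, the barrier in electronic energy above the reactant at its lowest located minimum at ωB97M-V/def2-TZVP//B3LYP-D3(BJ)/def2-SVP in the gas phase of the 3-fluorophenyl member lies 3.8 kcal/mol below that of the cyanomethyl member.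

What do the two transition states look like? By bond order is meant the Wiberg bond order in the IAO basis, at B3LYP-D3(BJ)/def2-SVP. The group stands on C10. The next bond to ask about is C4-C10. The share of its change in bond order that C4-C10 has made at the transition state of the cyanomethyl member, 51%, is smaller than that at the transition state of the 3-fluorophenyl member, 59%. The other breaking bond, at the methylene end, is C9-C5. The share of its change in bond order that C9-C5 has made at the transition state of the cyanomethyl member, 47%, is larger than that at the transition state of the 3-fluorophenyl member, 40%.

How do the two bonds of each member stand against each other? For the bonds of each member on their own, at the transition state of the 3-fluorophenyl member, C4-C10 is further along than C9-C5, and at the transition state of the cyanomethyl member, C4-C10 and C9-C5 are about equally far along. Over both bonds, the mean share of their change in bond order that the two breaking bonds have made at the transition state of the cyanomethyl member, 49%, and that at the transition state of the 3-fluorophenyl member, 50%, are about the same.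

How evenly do the two bonds change? The synchronicity at the transition state of the cyanomethyl member, 0.96, is larger than that at the transition state of the 3-fluorophenyl member, 0.81.

Where on the path do the saddle points stand? The transition state is central in both members.

Where does the step end? The reaction energy in electronic energy between the separate, relaxed molecules of the two sides at ωB97M-V/def2-TZVP//B3LYP-D3(BJ)/def2-SVP in the gas phase for the cyanomethyl member, 0.6 kcal/mol, is higher than that for the 3-fluorophenyl member, -2.8 kcal/mol.

And the two barriers at the level used for the geometries? The barrier in electronic energy above the reactant at its lowest located minimum at B3LYP-D3(BJ)/def2-SVP in the gas phase for the cyanomethyl member, 28.6 kcal/mol, is higher than that for the 3-fluorophenyl member, 23.6 kcal/mol.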